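Let us start with what stands on the board: `Clc1ccc([N:8]=[N+:3]=[N-:2])cc1.c1coc([C:5]#[CH:6])c1>>Clc1ccc(-[n:8]2[n:3][n:2][cH:6][c:5]2-c2ccco2)cc1`. Look at the groups around the atoms that react. N8 is the azide nitrogen that carries the benzene ring, and a chlorine sits on the ring carbon opposite that attachment. N3, the middle azide nitrogen, bears the formal plus charge, and N2, at the far end, bears the formal minus charge. On the other partner, C5 carries a furan ring, joined through the ring carbon next to the oxygen, while C6 is the alkyne end and carries a hydrogen. The drawing asks for two new bonds: N8-C5 forms and N2-C6 forms. The product holds a new five-membered ring of three nitrogens and two carbons, with the chlorophenyl and furan groups on neighbouring ring atoms.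

The step drawn here, read from left to right, is a 1,3-dipolar cycloaddition of an azide to an alkyne.

Now let us put the question on the board. How high is the climb to the saddle point? Is there one number for it, or does the answer depend on what we choose to quote? And how far does each choice move it?

We need a starting convention: the level is ωB97M-V/def2-TZVP//B3LYP-D3(BJ)/def2-SVP in the gas phase, the energies are given in electronic energy and a barrier is counted from the separated molecules, unless something else is named. On that footing, the calculation gives an 18.8 kcal/mol barrier above the separated molecules, in electronic energy at ωB97M-V/def2-TZVP//B3LYP-D3(BJ)/def2-SVP in the gas phase.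

Let us walk through the kinds of energy, one at a time. Zero-point energy comes next, and we write down a 19.2 kcal/mol barrier above the separated molecules, in electronic energy with zero-point energy at ωB97M-V/def2-TZVP//B3LYP-D3(BJ)/def2-SVP in the gas phase. For enthalpy, the entry is a 19.0 kcal/mol barrier above the separated molecules, in enthalpy at ωB97M-V/def2-TZVP//B3LYP-D3(BJ)/def2-SVP in the gas phase. Free energy opens with a 31.3 kcal/mol barrier above the separated molecules, in free energy (harmonic, 1 atm) at ωB97M-V/def2-TZVP//B3LYP-D3(BJ)/def2-SVP in the gas phase. Treating the low modes differently, we arrive at a 32.8 kcal/mol barrier above the separated molecules, in free energy (low modes after Grimme, 1 atm) at ωB97M-V/def2-TZVP//B3LYP-D3(BJ)/def2-SVP in the gas phase.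

For dissolved species, the standard state of a free energy is the agreed concentration, in place of an agreed gas pressure, at which each species is counted. With harmonic modes, that choice leaves us with a 29.4 kcal/mol barrier above the separated molecules, in free energy (harmonic, 1 M) at ωB97M-V/def2-TZVP//B3LYP-D3(BJ)/def2-SVP in the gas phase. With the low-mode treatment, we have a 30.9 kcal/mol barrier above the separated molecules, in free energy (low modes after Grimme, 1 M) at ωB97M-V/def2-TZVP//B3LYP-D3(BJ)/def2-SVP in the gas phase.

Now we hold the structures fixed and change the method. How does the barrier read from one level to the next? Level after level on the same structures (the saddle point and the minima on both sides, from B3LYP-D3(BJ)/def2-SVP), the barrier in electronic energy above the separated molecules in the gas phase reads 12.3 kcal/mol at B3LYP-D3(BJ)/def2-SVP, 15.8 kcal/mol at B3LYP-D3(BJ)/def2-TZVP, 18.8 kcal/mol at M06-2X/6-311+G(d,p), 12.4 kcal/mol at PBE0-D3(BJ)/def2-SVP and 18.8 kcal/mol at ωB97M-V/def2-TZVP.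

We can also set each level against the geometry's own. First, in electronic energy in the gas phase, the change from B3LYP-D3(BJ)/def2-SVP to B3LYP-D3(BJ)/def2-TZVP//B3LYP-D3(BJ)/def2-SVP raises the barrier, counted from the separated molecules, by 3.5 kcal/mol. Next on the board, in electronic energy in the gas phase, the change from B3LYP-D3(BJ)/def2-SVP to M06-2X/6-311+G(d,p)//B3LYP-D3(BJ)/def2-SVP raises the barrier, counted from the separated molecules, by 6.5 kcal/mol. For the remaining level, in electronic energy in the gas phase, the change from B3LYP-D3(BJ)/def2-SVP to PBE0-D3(BJ)/def2-SVP//B3LYP-D3(BJ)/def2-SVP moves the barrier, counted from the separated molecules, by 0.1 kcal/mol: the two values count as about the same.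

Last, we surround the molecules with a continuum, using two models for each of two solvents. In the calculation, going from the gas phase to a conductor-like polarizable continuum model of toluene at B3LYP-D3(BJ)/def2-SVP, in electronic energy, raises the barrier, counted from the separated molecules, by 1.1 kcal/mol. With the other model of that solvent, going from the gas phase to the SMD (solvation model based on density) continuum model of toluene at B3LYP-D3(BJ)/def2-SVP, in electronic energy, moves the barrier, counted from the separated molecules, by 0.0 kcal/mol: the two values count as about the same. Turning to the second solvent, going from the gas phase to a conductor-like polarizable continuum model of acetonitrile at B3LYP-D3(BJ)/def2-SVP, in electronic energy, raises the barrier, counted from the separated molecules, by 1.9 kcal/mol. With its other model, going from the gas phase to the SMD (solvation model based on density) continuum model of acetonitrile at B3LYP-D3(BJ)/def2-SVP, in electronic energy, moves the barrier, counted from the separated molecules, by 0.8 kcal/mol: the two values count as about the same.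

Where does the step lead?

The step delivers a reaction energy that comes to -61.0 kcal/mol between the minima at the two ends of the path, in electronic energy at B3LYP-D3(BJ)/def2-SVP in the gas phase.

The path ends with a reaction energy that comes to -64.7 kcal/mol between the minima at the two ends of the path, in electronic energy at ωB97M-V/def2-TZVP//B3LYP-D3(BJ)/def2-SVP in the gas phase.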